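Which bonds change in the step `[H]/N=[CH:6]/[C:7](=O)/[N:2]=[CH:9]/C>>[H]/N=[CH:6]/[CH:9](C)[N:2]=[C:7]=O`, and what is to be allowed for on its barrier and on that of a next step like it? C6-C9 has to be made and C7-C6 has to be broken, while C7-N2 rises to a double bond and C9-N2 drops to a single bond. Its class: steps of two public data sets, computed anew, in which bonds between the same elements form, break and change their order in the same pattern. One open-chain molecule gives one open-chain molecule, and neither carries a formal charge. At the centre of the reactant stands the carbonyl carbon C7, which bears the double-bonded oxygen and two further neighbours, C6 and N2. C6 is the carbon of an imine group: it carries one hydrogen and is double-bonded to a nitrogen that also carries one hydrogen. N2 belongs to a second imine group; it is double-bonded to C9, which carries one hydrogen and a methyl group. The chain therefore runs from the hydrogen-bearing nitrogen through C6, C7, N2 and C9 to the methyl carbon. C6 and C9 are unconnected in the reactant, with C7 and N2 lying between them. The imine group that holds C6 changes its point of attachment from C7 to C9, and its own carbon-nitrogen double bond stands in both structures as drawn. At the saddle point, C6, C7, N2 and C9 form a ring of four atoms. New in the product is an isocyanate group, with C7 double-bonded to N2 and to the oxygen, and C9 is now a saturated carbon bearing C6, N2, a hydrogen and the methyl group. The geometries come from B3LYP-D3(BJ)/def2-SVP; the barriers, electronic energies in the gas phase, count from the minimum at the reactant end of the path. At M06-2X/def2-TZVP this step's barrier is 73.0 kcal/mol, at ωB97M-V/def2-TZVP 72.7 kcal/mol: a move by -0.3 kcal/mol. The 135 steps of its class computed alike show +0.7 kcal/mol in the median for that change, eight of ten between -1.7 kcal/mol and +2.5 kcal/mol: this step lies inside that span. For a next step of this class computed alike: add the class's median to the barrier at M06-2X/def2-TZVP and allow for 2.4 kcal/mol: in eight of ten or more of these steps the sum lay that near the barrier at ωB97M-V/def2-TZVP. This step's own sum, 73.7 kcal/mol, misses its barrier at ωB97M-V/def2-TZVP by 1.0 kcal/mol: within the allowance; without the median added the miss is 0.3 kcal/mol; this step is one of the 135 steps counted.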